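`COC(=O)C[C:3]1=[C:4](Cl)[C:1](=[O:6])[C:9](=[O:10])[O:5]1>>COC(=O)C[C:3]([C:4](Cl)=[C:1]=[O:6])=[O:5].[C-:9]#[O+:10]`

`CC(C)[C:3]1=[C:4](Cl)[C:1](=[O:6])[C:9](=[O:10])[O:5]1>>CC(C)[C:3]([C:4](Cl)=[C:1]=[O:6])=[O:5].[C-:9]#[O+:10]`

The two reactions drawn here belong to one class: read from left to right, each is a loss of carbon monoxide from a furan-2,3-dione to an alpha-oxoketene.

The (methoxycarbonyl)methyl member and the isopropyl member share one core: a five-membered ring of four carbon atoms and one oxygen atom, with a chlorine substituent on the ring double bond. Around the ring, C3 is double-bonded to C4, C4 carries the chlorine and is joined to C1, C1 bears the carbonyl oxygen O6 and is joined to C9, C9 bears the carbonyl oxygen O10 and is joined to O5, and O5 closes the ring at C3. Two bonds break in both members: O5-C9 and C9-C1. No new bond joins atoms that are apart in the reactant. C9 departs with O10 as carbon monoxide, and C9-O10 rises to a triple bond. In the open chain that remains, O5-C3 rises to a double bond, C4-C3 drops to a single bond and C1-C4 rises to a double bond. This chain is the alpha-oxoketene: C3 is a ketone carbon, and C4, with its chlorine, is the ketene carbon joined to C1, which bears O6. The one group that is changed stands on C3, a (methoxycarbonyl)methyl group in one member and an isopropyl group in the other. C3 is an end of neither breaking bond; it is the direct neighbour of O5, and the group stays on C3 in the product.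

The geometries come from B3LYP-D3(BJ)/def2-SVP for both kinds of energy, the harmonic frequencies from the same level; the numbers compared are barriers at B3LYP-D3(BJ)/def2-SVP in the gas phase; no lower barrier is named where the two lie within 1.0 kcal/mol; a barrier means, for both members, the height above the reactant at its lowest located minimum; the zero-point-corrected energy is the electronic energy plus the zero-point energy of the harmonic vibrations. In electronic energy the calculation gives 29.3 kcal/mol for the (methoxycarbonyl)methyl member and 30.7 kcal/mol for the isopropyl member; the (methoxycarbonyl)methyl member's is the lower by 1.4 kcal/mol. The barriers in the zero-point-corrected energy are 26.5 kcal/mol for the (methoxycarbonyl)methyl member and 27.9 kcal/mol for the isopropyl member; the (methoxycarbonyl)methyl member's is the lower by 1.4 kcal/mol. The (methoxycarbonyl)methyl member's barrier moves by -2.8 kcal/mol from electronic energy to the zero-point-corrected energy, the isopropyl member's by -2.8 kcal/mol; the gap, the isopropyl member's barrier less the (methoxycarbonyl)methyl member's, stays at +1.4 kcal/mol: unchanged to the tenth. Over 345 counted pairs, made of 238 reactions of this class, the median size of a barrier's move is 2.8 kcal/mol, that of a gap's move 0.1 kcal/mol; 0.2 kcal/mol or less is the move of eight gaps in ten; the order that is called in electronic energy, in 196 pairs, stands in the zero-point-corrected energy in 191, is turned round in none and is too close to call in 5; this pair is among those counted. If a further pair of this class is in question, the gap in electronic energy carries over to the zero-point-corrected energy as it is, within 0.2 kcal/mol in eight cases of ten; against a gap's 0.1 kcal/mol, a barrier's own median move is 2.8 kcal/mol: twice as much or more; the 0.2 kcal/mol comes from the spread of the gaps' moves and says nothing of the error of the harmonic treatment. With 0.0 kcal/mol, the move of this pair's gap lies within the allowance of 0.2 kcal/mol; the pair's order holds: the (methoxycarbonyl)methyl member has the lower barrier in electronic energy and in the zero-point-corrected energy.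

How often such an estimate holds was counted on some computed cases of the class; for further cases it may hold less often.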